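Begin with the drawing, the one thing here that needs no trust: `CS[C:5](=[S:2])[O:1][c:3]1ccccc1-c1cc(F)cc(F)c1>>CS[C:5]([S:2][c:3]1ccccc1-c1cc(F)cc(F)c1)=[O:1]`. On the left, C3 is a carbon of a benzene ring and carries O1. O1 links that ring to C5. C5 bears S2 through a double bond, and it also bears a second sulfur atom, unlabelled, which holds a methyl group. The ring carbon next to C3 carries another benzene ring with two fluorine atoms on it. On the right, C3 carries S2, and O1 stands doubly bonded to C5, which keeps its methyl-bearing sulfur.

As drawn, from left to right, this step is a 1,3 shift of an aryl group from oxygen to sulfur in O-aryl thiono compounds.

Read strictly, the drawing demands this much: C3-S2 forms and C3-O1 breaks. O1-C5 rises to a double bond and C5-S2 drops to a single bond. C3 exchanges one partner for another, O1 for S2, and C5 exchanges which of the two it holds by a double bond. O1 and S2 are both bonded to C5 on the left and on the right, so the atom that moves between them is C3, along with its ring. The methyl group and the fluorine atoms take no part in any bond that changes as drawn. A sceptic asks for numbers on C3, O1, S2 and C5.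

The terms come now: energies are given in electronic energy at B3LYP-D3(BJ)/def2-SVP in the gas phase and a barrier is counted from the minimum at the reactant end of the path, unless something else is named. Likewise, the bond orders are of Wiberg's kind, in the IAO basis and the charges are IAO charges.

Start at C3: how far off is S2, and what order does C3-O1 carry at the opening of the stretch? 1% of the way along the stretch of the path in which the bonds change, the electronic energy at B3LYP-D3(BJ)/def2-SVP in the gas phase lies 16.5 kcal/mol above the minimum at the reactant end of the path; C3-S2 measures 2.62 Å (bond order 0.06), C3-O1 measures 1.47 Å (0.89).

Stay with C3, O1 and S2. Where, on the passage of C3 from O1 to S2, does the transition state lie? The transition state lies at 49% of the stretch of the path in which the bonds change. How high does it stand? The calculation gives a barrier of 40.7 kcal/mol above the minimum at the reactant end of the path, in electronic energy at B3LYP-D3(BJ)/def2-SVP in the gas phase. Beside that barrier stands a barrier of 42.3 kcal/mol above the minimum at the reactant end of the path, in electronic energy at ωB97M-V/def2-TZVP//B3LYP-D3(BJ)/def2-SVP in the gas phase. How far has the change in the bonds at C3 got by then? The two forming and breaking bonds have made 54% of their change in bond order at the transition state, on average: by that measure (under 40% early, over 60% late) it is central; where it lies on the way, in per cent of the stretch, is another measure. The path has a single stage.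

What is left of C3-O1 near the close of the stretch, and what stands at C3-S2? 97% of the way along the stretch of the path in which the bonds change, the electronic energy at B3LYP-D3(BJ)/def2-SVP in the gas phase lies 16.0 kcal/mol above the minimum at the reactant end of the path; C3-S2 measures 1.99 Å (bond order 0.93), C3-O1 measures 2.27 Å (0.04). At 97% of that stretch the path is not yet at its end: the energy there lies 27.4 kcal/mol above the minimum at the product end of the path. The step comes with a reaction energy of -11.4 kcal/mol between the minima at the two ends of the path, in electronic energy at B3LYP-D3(BJ)/def2-SVP in the gas phase.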